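What changes between the two sides of the step `C[C:10]([CH3:4])=[CH:3][N-:9][N+:5]#[C:1]c1ccc([N+](=O)[O-])cc1>>C[C:10](=[CH2:4])/[CH:3]=[N:9]\[N:5]=[CH:1]\c1ccc([N+](=O)[O-])cc1`, and what margin does the calculation leave for a further step of its class? The bond H4-C1 has to be made and the bond H4-C4 has to be broken. The step drawn here, read from left to right, is a [1,6] shift of hydrogen from a methyl group, cis to the dipole on the far carbon of the vinyl group, to the nitrile carbon of an N-vinyl nitrile imine, giving an azine. This shift is one of two rival steps of this nitrile imine, and this calculation does not show it to beat the other, ring closure to a 4H-pyrazole. On the left stands the nitrile imine, an open chain running through C3, N9, N5 and C1. N9 carries the formal negative charge and N5 the formal positive charge, and N5 is joined to C1 by a triple bond. C1 bears a para-nitrophenyl ring and no hydrogen. N9 is bonded to C3, a vinyl carbon with one hydrogen, and C3 is joined to C10 by a double bond. C10 bears two methyl groups; C4 is the carbon of one of them, and H4 is one of its three hydrogens. On the right stands the azine, in which N5 and N9 carry no formal charge. H4 passes from C4 to C1, and C1 now bears one hydrogen beside the ring. N5-C1 is drawn triple on the left and double on the right. C3-N9 rises to a double bond, C10-C3 drops to a single bond, and C4-C10 rises to a double bond. C4 is a methylene end with two hydrogens. Along the chain from C4 to C1, the double bonds C4-C10, C3-N9 and N5-C1 alternate with single bonds. A reaction energy is the difference between the reactant and the product, each at its lowest located minimum; the geometries come from B3LYP-D3(BJ)/def2-SVP and stay the same at both levels; electronic energies in the gas phase are used throughout. From B3LYP-D3(BJ)/def2-SVP to ωB97M-V/def2-TZVP this step's reaction energy goes from -19.2 kcal/mol to -26.9 kcal/mol: the reaction energy shifts by -7.7 kcal/mol. Among the 99 steps counted for this class, shifts run from -8.6 kcal/mol to -5.9 kcal/mol in eight cases of ten, with a median of -7.2 kcal/mol; among those counted, this step lies inside that span. For a further step of this class, take 7.2 kcal/mol off its reaction energy at B3LYP-D3(BJ)/def2-SVP to estimate the one at ωB97M-V/def2-TZVP, usually to within 1.4 kcal/mol, that span's farthest reach from its median; such a margin covers the move from one level to the other and says nothing of the error left at the second. Worked on this step, -19.2 kcal/mol less 7.2 kcal/mol makes -26.4 kcal/mol, where ωB97M-V/def2-TZVP gives -26.9 kcal/mol, a gap of 0.5 kcal/mol, inside the margin; the rule aside, 7.7 kcal/mol separates the value at B3LYP-D3(BJ)/def2-SVP from the value at ωB97M-V/def2-TZVP.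

How often such an estimate holds was counted on some computed cases of the class; for further cases it may hold less often.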